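Cyclopropyl member: `O=[S:2]1(=O)[CH2:4][CH:5]=[CH:9][C@@H:8]1C1CC1>>O=[S:2]=O.C1CC1/[CH:8]=[CH:9]/[CH:5]=[CH2:4]`

4-bromophenyl member: `O=[S:2]1(=O)[CH2:4][CH:5]=[CH:9][C@H:8]1c1ccc(Br)cc1>>O=[S:2]=O.Brc1ccc(/[CH:8]=[CH:9]/[CH:5]=[CH2:4])cc1`

Each of the two reactions drawn here, read from left to right, is a cheletropic loss of sulfur dioxide from a 3-sulfolene to a diene.

One change separates the two structures: the group on C8. In the cyclopropyl member C8 carries a three-membered carbon ring; in the 4-bromophenyl member it carries a phenyl ring with bromine on the ring carbon opposite the point of attachment. The rest of the drawing is common to both. Each molecule is a five-membered ring of S2, C4, C5, C9 and C8, with two oxygens on S2. S2 is bonded to both C4 and C8. C4 is a methylene carbon, C5 and C9 share the ring's double bond, and C8 bears one hydrogen besides its group. In both reactions C4-S2 and C8-S2 break. C4-C5 rises to a double bond, C9-C8 rises to a double bond, and C5-C9 drops to a single bond. The varied group stands directly on a reacting atom: C8 is one of the two carbons whose bond to sulfur breaks. The products are sulfur dioxide, made of S2 and its two oxygens, and an open-chain diene built on C4, C5, C9 and C8, with the varied group still on C8.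

The two barriers have the same kind of zero: the reactant at its lowest located minimum; which barrier is the lower is said only for gaps over 1.0 kcal/mol; the energies at both levels rest on the geometries optimised at B3LYP-D3(BJ)/def2-SVP; the barriers are given in electronic energy, in the gas phase.

At B3LYP/def2-SVP one finds a barrier of 16.1 kcal/mol for the cyclopropyl member and of 14.2 kcal/mol for the 4-bromophenyl member; the 4-bromophenyl member's is the lower by 1.9 kcal/mol.

The barriers at B3LYP-D3(BJ)/def2-SVP are 17.2 kcal/mol for the cyclopropyl member and 15.7 kcal/mol for the 4-bromophenyl member: the two lie 1.5 kcal/mol apart, and the 4-bromophenyl member has the lower barrier.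

From B3LYP/def2-SVP to B3LYP-D3(BJ)/def2-SVP the cyclopropyl member's barrier moves by +1.1 kcal/mol and the 4-bromophenyl member's by +1.5 kcal/mol; the 4-bromophenyl member's barrier less the cyclopropyl member's makes a gap of -1.9 kcal/mol before the change and of -1.5 kcal/mol after, a move of 0.4 kcal/mol.

With 397 pairs of 293 reactions of this class counted, the median size of a barrier's move is 0.7 kcal/mol, that of a gap's move 0.5 kcal/mol; 1.1 kcal/mol or less is the move of eight gaps in ten; of the 246 pairs whose gap is called at B3LYP/def2-SVP, the order at B3LYP-D3(BJ)/def2-SVP is the same in 192, the reverse in none and too close to call in 54; this pair is one of those counted.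

As for a further pair of this class, take the gap at B3LYP/def2-SVP as the estimate of the gap at B3LYP-D3(BJ)/def2-SVP, usually to within 1.1 kcal/mol; against a gap's 0.5 kcal/mol, a barrier's own median move is 0.7 kcal/mol: more, but not twice as much; these numbers leave aside how near either level comes to the truth.

Worked on this pair: a move of 0.4 kcal/mol, within the allowance of 1.1 kcal/mol; the order of the two holds, with the 4-bromophenyl member the lower at B3LYP/def2-SVP as at B3LYP-D3(BJ)/def2-SVP.

How often such an estimate holds was counted on some computed cases of the class; for further cases it may hold less often.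

On the same geometries the more reliable ωB97M-V/def2-TZVP gives barriers of 30.5 kcal/mol for the cyclopropyl member and 29.4 kcal/mol for the 4-bromophenyl member.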